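The bonds to be made can be read off `C[C:6](C)=[N+:2]=[N-:7].Fc1ccc(C[C:5]#[CH:4])cc1>>C[C:6]1(C)[N:2]=[N:7][CH:4]=[C:5]1Cc1ccc(F)cc1`: C6-C5 joins the carbon with the two methyl groups to the alkyne carbon that carries the methylene group, and N7-C4 joins the terminal nitrogen to the alkyne carbon that bears hydrogen. As drawn, C6-N2 drops to a single bond, and C5-C4 goes from triple to double. In the drawn product, C6, N2, N7, C4 and C5 make up a ring of five atoms. The step drawn here, read from left to right, is a 1,3-dipolar cycloaddition of a diazo compound to an alkyne.

At the saddle point of this step, the reacting atoms form a ring of five atoms. That saddle point and the minima on both sides were optimised at B3LYP-D3(BJ)/def2-SVP, and every other level here is a single point on those structures. How high does the saddle point stand, and how much energy does the whole step release? Energies are given in electronic energy at B3LYP-D3(BJ)/def2-SVP in the gas phase and a barrier is counted from the separated molecules, unless something else is named. The calculation arrives at a barrier that comes to 9.6 kcal/mol above the separated molecules, in electronic energy at B3LYP-D3(BJ)/def2-SVP in the gas phase. For the whole step it has a reaction energy of -57.6 kcal/mol between the separate, relaxed molecules of the two sides, in electronic energy at B3LYP-D3(BJ)/def2-SVP in the gas phase.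

What does a level with the same basis set as the geometry's own give? The level to ask is ωB97X-D/def2-SVP. Its single point yields a barrier that comes to 12.4 kcal/mol above the separated molecules, in electronic energy at ωB97X-D/def2-SVP//B3LYP-D3(BJ)/def2-SVP in the gas phase. Between the two sides of the step stands a reaction energy of -63.9 kcal/mol between the separate, relaxed molecules of the two sides, in electronic energy at ωB97X-D/def2-SVP//B3LYP-D3(BJ)/def2-SVP in the gas phase. Going from B3LYP-D3(BJ)/def2-SVP to ωB97X-D/def2-SVP//B3LYP-D3(BJ)/def2-SVP, in electronic energy in the gas phase, raises the barrier, counted from the separated molecules, by 2.8 kcal/mol.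

How does the step read at PBE0-D3(BJ)/def2-TZVP, which has a basis set of its own? The saddle point now carries a barrier that comes to 11.2 kcal/mol above the separated molecules, in electronic energy at PBE0-D3(BJ)/def2-TZVP//B3LYP-D3(BJ)/def2-SVP in the gas phase. The two sides of the step are separated by a reaction energy of -62.4 kcal/mol between the separate, relaxed molecules of the two sides, in electronic energy at PBE0-D3(BJ)/def2-TZVP//B3LYP-D3(BJ)/def2-SVP in the gas phase. Going from B3LYP-D3(BJ)/def2-SVP to PBE0-D3(BJ)/def2-TZVP//B3LYP-D3(BJ)/def2-SVP, in electronic energy in the gas phase, raises the barrier, counted from the separated molecules, by 1.6 kcal/mol.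

One level remains, and again both questions are open. What is the barrier there, and what is the reaction energy? The single point on the saddle point comes out as a barrier that comes to 12.3 kcal/mol above the separated molecules, in electronic energy at M06-2X/6-311+G(d,p)//B3LYP-D3(BJ)/def2-SVP in the gas phase. For the step as a whole there is a reaction energy of -58.9 kcal/mol between the separate, relaxed molecules of the two sides, in electronic energy at M06-2X/6-311+G(d,p)//B3LYP-D3(BJ)/def2-SVP in the gas phase. Going from B3LYP-D3(BJ)/def2-SVP to M06-2X/6-311+G(d,p)//B3LYP-D3(BJ)/def2-SVP, in electronic energy in the gas phase, raises the barrier, counted from the separated molecules, by 2.7 kcal/mol.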